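`CCC[C:6]#[N+:7][S-:1].C[C:8](C)=[CH2:3]>>CCC[C:6]1=[N:7][S:1][C:8](C)(C)[CH2:3]1`

`CCC[C:6]#[N+:7][S-:1].C[C:8](C=O)=[CH2:3]>>CCC[C:6]1=[N:7][S:1][C@@:8](C)(C=O)[CH2:3]1`

One class holds both reactions shown: taken from left to right as drawn, either one is a 1,3-dipolar cycloaddition of a nitrile sulfide to an alkene.

Both members start from the same nitrile sulfide, in which C6 is triple-bonded to N7, and S1 is bonded to N7; N7 carries a positive formal charge and S1 a negative one. The second molecule on the left-hand side of each member is an alkene with a double bond between C3 and C8, C3 being a methylene end. The right-hand side of each member is a single molecule with a five-membered ring that holds one sulfur atom, one nitrogen atom and three carbon atoms. Two bonds form, C6-C3 and S1-C8, and these close the ring. C6-N7 is a double bond on the right-hand side, C3-C8 drops to a single bond, and the formal charges on N7 and S1 are gone. The one group that is changed sits on C8, an atom whose bonds change, on both sides of the reaction: a methyl group in the methyl member, a formyl group in the formyl member. On the left-hand side C8 is thus an alkene carbon bearing that group; on the right-hand side it is the ring carbon bearing that group, bonded to S1 and C3.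

Lower means more negative or less positive, and a lower member is named only where the two differ by more than 1.0 kcal/mol; neither the kind of energy nor the medium changes: each number is an electronic reaction energy in the gas phase; reactants and products keep the structures optimised at B3LYP-D3(BJ)/def2-SVP, at whichever level their energy is computed; either member's reaction energy is a difference between the separate, relaxed molecules of the two sides: right-hand side less left-hand side.

The methyl member has a reaction energy of -42.9 kcal/mol at B3LYP-D3(BJ)/def2-SVP, the formyl member one of -42.0 kcal/mol: too close to call, the difference being 0.9 kcal/mol.

Taken at B3LYP-D3(BJ)/def2-TZVP, the reaction energy is -38.9 kcal/mol in the methyl member's case and -37.5 kcal/mol in the formyl member's: the methyl member is lower in reaction energy by 1.4 kcal/mol.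

The difference, the formyl member's reaction energy less the methyl member's, is itself a reaction energy: that of a formal exchange, the formyl member's reaction run forwards and the methyl member's run backwards.

On going from B3LYP-D3(BJ)/def2-SVP to B3LYP-D3(BJ)/def2-TZVP the reaction energy of the methyl member shifts by +4.0 kcal/mol, the one of the formyl member by +4.5 kcal/mol; that takes the difference from +0.9 kcal/mol to +1.4 kcal/mol: a change of 0.5 kcal/mol.

For this class the count runs over 1,143 pairs, which draw on 638 reactions: signs aside, the median is 3.6 kcal/mol for a reaction energy's shift and 0.5 kcal/mol for a difference's change, and 1.1 kcal/mol bounds the change in eight pairs out of ten; ranking is possible at B3LYP-D3(BJ)/def2-SVP for 887 pairs: at B3LYP-D3(BJ)/def2-TZVP the ranking comes out the same in 827, opposite in none, too close to call in 60; this pair was itself counted for the class.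

If a further pair from the class is to be judged, estimate the difference at B3LYP-D3(BJ)/def2-TZVP by the one at B3LYP-D3(BJ)/def2-SVP; eight times out of ten the two lie within 1.1 kcal/mol; the lower member stays the lower in 827 of 887 pairs that can be ranked; for a single reaction energy the median shift is 3.6 kcal/mol: at least twice a difference's 0.5 kcal/mol; the counts compare one setting with the other and give no verdict on either level.

This pair's own difference changes by 0.5 kcal/mol between the two settings, within the rule's 1.1 kcal/mol; no ranking can be given at B3LYP-D3(BJ)/def2-SVP; at B3LYP-D3(BJ)/def2-TZVP the methyl member is the lower.

How often such an estimate holds was counted on some computed cases of the class; for further cases it may hold less often.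

On the same geometries the more reliable ωB97M-V/def2-TZVP gives reaction energies of -49.1 kcal/mol for the methyl member and -47.9 kcal/mol for the formyl member.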